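Let's begin with what the forecaster had in front of it: the structures, the bonds that change, the level of theory and the medium. It had no number from any calculation. You get the same view, so here is the reaction as drawn: `COC(OC)[C:3]1=[CH:4][CH2:5]C[CH2:9]1>>COC(OC)[C:3]1=[CH:9]C[CH:5]=[CH:4]1.[H][H]`.

The step drawn here, read from left to right, is a loss of dihydrogen from a five-membered ring (a 1,4-elimination across the ring).

Look at the ring on the left. It has five members: C3, C4, C5, C9 and one unlabelled methylene carbon. C3 carries the dimethoxymethyl group and is doubly bonded to C4. H5 sits on C5 and H9 sits on C9. What has to change? H5-C5 and C9-H9 break, and H5-H9 forms. In the ring, C3-C9 rises to a double bond, C5-C4 rises to a double bond, and C4-C3 drops to a single bond.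

How high should the barrier be? The forecaster reasoned that two strong carbon-hydrogen bonds would be traded for one hydrogen-hydrogen bond and a second double bond, so the step should be strongly uphill. The forecaster reasoned from that cost and from the intrinsic barrier of cyclic hydrogen transfer to a figure for the climb.

What about the two breaking bonds? The forecaster pictured both stretched past their normal length at the saddle point. The forecaster reasoned that the neighbouring substituted alkene carbon should weaken C9-H9 slightly, and that this bond would stretch further than H5-C5.

Now the look of the transition state. The forecaster argued that a strongly uphill step should have a transition state resembling the products. The forecaster concluded that the saddle point would be late.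

Now you can open the calculation. First the convention for everything that follows: energies are given in free energy (harmonic, 1 M) at ωB97M-V/def2-TZVP//B3LYP-D3(BJ)/def2-SVP in the gas phase, unless something else is named, and a barrier is counted from the minimum at the reactant end of the path.

How high is the climb? The calculation gives a barrier of 60.1 kcal/mol in free energy (harmonic, 1 M) above the minimum at the reactant end of the path at ωB97M-V/def2-TZVP//B3LYP-D3(BJ)/def2-SVP in the gas phase. The blind forecast of 60.0 kcal/mol for the barrier in free energy (harmonic, 1 M) above the minimum at the reactant end of the path at ωB97M-V/def2-TZVP//B3LYP-D3(BJ)/def2-SVP in the gas phase was 0.1 kcal/mol too low, which counts as a hit. Next comes a reaction energy in free energy (harmonic, 1 M) between the minima at the two ends of the path at ωB97M-V/def2-TZVP//B3LYP-D3(BJ)/def2-SVP in the gas phase that comes to 23.0 kcal/mol.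

Turn to the geometry, taking one breaking bond at a time. You begin with H5-C5 measuring 1.11 Å at the reactant end of the path, and then comes H5-C5 measuring 1.58 Å at the transition state. The forecast of 1.47 Å for H5-C5 was 0.11 Å too short. The other bond opens with C9-H9 measuring 1.11 Å at the reactant end of the path and reaches C9-H9 measuring 1.58 Å at the transition state. The forecast of 1.52 Å for C9-H9 was 0.06 Å too short, which counts as a hit. For the forming bond you have H5-H9 measuring 0.99 Å and H5-H9 measuring 0.76 Å at the product end of the path.

One convention comes next: the charges are IAO charges and the bond orders are of Wiberg's kind, in the IAO basis, at B3LYP-D3(BJ)/def2-SVP. The optimised structure has H5-C5 with a bond order of 0.39 at the transition state, C9-H9 with a bond order of 0.39 and H5-H9 with a bond order of 0.49. Inside the ring you find C5-C4 with a bond order of 1.39, C3-C9 with a bond order of 1.37 and C4-C3 with a bond order of 1.46.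

What do the atoms carry? On the two hydrogens you start with 0.12 e on H5 at the reactant end of the path and 0.12 e on H9. Then come 0.01 e on H5 at the transition state and 0.00 e on H9. On the two carbons you start with -0.24 e on C5 at the reactant end of the path and -0.24 e on C9. Then come -0.16 e on C5 at the transition state and -0.16 e on C9.

So how far has each bond come? H5-C5 stands at 58% of its change in bond order, and C9-H9 stands at 58% of its change in bond order. H5-H9 stands at 49% of its change in bond order. Along the path H5-C5 and C9-H9 change together. Along the path the bonds change in one stage, with a synchronicity of 0.95 at the transition state. On average the three forming and breaking bonds stand at 55% of their change in bond order at the transition state. The blind forecast that the transition state would be late does not hold: the saddle point is central.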